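Look at the reactant `[H]/N=[C:2]1/[NH:5][CH:3]1C(C)(C)O` and read off what sits where. C2, C3 and N5 make a three-membered ring. C2 carries an exocyclic imine nitrogen with its own hydrogen. N5 carries one hydrogen. C3 carries H3 and a carbon that bears two methyl groups and a hydroxyl group. Now set the product `[H]/N=[CH:2]\[C:3](C(C)(C)O)=[N:5]/[H]` beside it. What has changed? The ring is gone and the chain is open. C2-N5 breaks. C3-H3 breaks. C2-H3 forms, so H3 now stands on the neighbouring carbon. C3-N5 rises to a double bond, and the product holds two imine groups on adjacent carbons. The reacting atoms H3, C2, C3 and N5 form a ring of four atoms at the transition state.

What would you guess with the drawings alone in hand? A forecaster who saw only the structures tried this. The forecaster reasoned that cleavage of the ring bond should leave C2 short of electrons, and that the imine nitrogen on C2 could stabilise this. It reasoned that N5 would keep its electrons and build the second bond to C3. The forecaster pictured H3 as a hydride-like unit that would shift toward the depleted C2. It therefore expected a saddle point with the ring bond stretched beyond a single bond and with H3 bridging the two carbons. For the barrier, the forecaster argued that breaking a ring bond and reorganising a bond to hydrogen in one motion should be costly, and that release of ring tension should offset some of the cost.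

Now to the saddle point itself. Where does H3 stand between its two carbons? In the calculated geometry C2-H3 at the transition state, 1.53 Å, is longer than C3-H3, 1.24 Å. On the forming bond, the blind forecast of 1.35 Å for C2-H3 at the transition state came out 0.18 Å too short. And how wide open is the ring? The calculation gives C2-N5 measuring 2.48 Å. On that distance, the forecast of 2.05 Å for C2-N5 came out 0.43 Å too short.

Lengths of different kinds of bond are awkward to set against each other, and bond orders help here. A word on terms: by bond order is meant the Wiberg bond order in the IAO basis, by charge the IAO charge, at B3LYP-D3(BJ)/def2-SVP on the data set's geometries. How far has each bond come? For the ring bond, C2-N5 has made 75% of its change in bond order at the transition state. For the two bonds to hydrogen, C3-H3 has made 43% of its change in bond order, and C2-H3 has made 34% of its change in bond order. On the ring bond against the forming bond: the blind forecast that C2-N5 would be further along than C2-H3 at the transition state holds: at the transition state, C2-H3 is less advanced than C2-N5. Does the new double bond show at the saddle point? The calculation gives a bond order of 1.37 for C3-N5 at the transition state. Is H3 hydride-like there? The calculation puts a charge of 0.22 e on H3, next to a charge of 0.17 e on C2 and a charge of -0.63 e on N5. The charge on H3 is positive, so by this measure the forecaster's picture of a hydride-like H3 does not hold. Over the whole set of bonds, on average the three forming and breaking bonds stand at 51% of their change in bond order, and the transition state is central.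

Only now do you ask about energy, and you need a convention for that: barriers are counted from the reactant as the data set optimised it on its own; unless something else is named they are given in electronic energy, in the gas phase, at B3LYP-D3/TZVP. The energies are the RGD1 data set's own, at B3LYP-D3/TZVP; the set assigned the saddle point to this reaction with a trained classifier and reports no path followed from it at a DFT level; bond orders and charges are ours, at B3LYP-D3(BJ)/def2-SVP on the data set's geometries. How high is the climb? The calculation gives a barrier of 51.5 kcal/mol in electronic energy at B3LYP-D3/TZVP in the gas phase (above the reactant as the data set optimised it on its own). On this number, the blind forecast of 35.0 kcal/mol for the barrier in electronic energy at B3LYP-D3/TZVP in the gas phase (above the reactant as the data set optimised it on its own) came out 16.5 kcal/mol too low. How do the two sides compare? The calculation gives a reaction energy of -21.1 kcal/mol in electronic energy at B3LYP-D3/TZVP in the gas phase (between the molecules of the two sides, each as the data set optimised it on its own). And the way back, from the open chain to the three-membered ring? For that direction the calculation gives a reverse barrier of 72.5 kcal/mol in electronic energy at B3LYP-D3/TZVP in the gas phase (above the product as the data set optimised it on its own).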